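The one bond that has to be made in `CC(=O)OC[N+:6]([CH-:4][CH:5]=[CH2:1])=[CH2:3]>>CC(=O)OC[N:6]1[CH:4]=[CH:5][CH2:1][CH2:3]1` is C3-C1, between the two methylene ends, and no bond has to break; in the same step N6-C3 drops to a single bond, C5-C1 drops to a single bond and C4-C5 rises to a double bond. The reactant is an open chain, neutral overall, with two formal charges: the positive one stands on N6 and the negative one on C4. Three groups surround N6. The methylene carbon C3 is doubly bonded to it, C4 is singly bonded to it, and the third substituent is an acetoxymethyl group, a methylene carbon joined through oxygen to an acetyl group. C4 bears one hydrogen and is joined to C5, which also bears one hydrogen and carries the methylene carbon C1. C3 and C1 each bear two hydrogens and no other substituent. The product is a five-membered ring of one nitrogen and four carbons, with no formal charges. In it, C3 and C1 are adjacent ring methylene carbons, N6 is a neutral ring nitrogen, and C4 and C5 are the two carbons of the ring's double bond.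
As drawn, this reaction is a 1,5-electrocyclisation of a C-vinyl azomethine ylide; a card (a summary in numbers, counted over reactions of one class) of that class is counted over 35 such reactions that we have computed ourselves; they all start from an azomethine ylide with a CH2 end, a vinyl group as the only group on its other carbon and a carbon group other than methyl on nitrogen. Electronic energies throughout, at ωB97M-V/def2-TZVP//B3LYP-D3(BJ)/def2-SVP in the gas phase; barriers are measured from the minimum at the reactant end of the path. The card's barriers: median 8.1 kcal/mol; eight in ten from 7.6 kcal/mol to 9.4 kcal/mol. For a member left out, the estimate by the others' median lies 0.8 kcal/mol from its calculated barrier on the mean; it comes within two kcal/mol for 89% of the members. Estimated from the other members alone, this reaction's barrier is 8.1 kcal/mol. For this reaction the calculation gives a barrier of 8.1 kcal/mol. Held against the range that eight in ten of the card's barriers fill, this barrier lies inside it. The estimate came out exactly right, to the tenth; the card's mean error is 0.8 kcal/mol. At the saddle point, in eight of ten of the card's reactions C3-C1 measures between 2.46 Å and 2.52 Å; the card's estimate is 2.49 Å, the calculated length 2.50 Å.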